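Read from the left side of `CC(=O)[N:8]=[S@:9](c1ccc([N+](=O)[O-])cc1)[CH2:2][CH:6]=[CH2:3]>>CC(=O)[N:8]([CH2:3][CH:6]=[CH2:2])[S:9]c1ccc([N+](=O)[O-])cc1`, sulfur S9 carries three groups: an allyl unit bound through its methylene carbon C2, a para-nitrophenyl ring, and nitrogen N8, which in turn bears an acetyl group through the carbonyl carbon.

As drawn, from left to right, this step is a [2,3] rearrangement of an allyl sulfilimine to an N-allyl sulfenamide.

The allyl unit runs from C2 through the methine carbon C6 to the terminal alkene carbon C3, and neither end carries a substituent beyond its hydrogens. Sulfur and nitrogen are joined by a double bond on the left, and S9 is drawn there as a stereocentre. Each side holds one neutral molecule: the sulfilimine `C=CC[S@](=NC(C)=O)c1ccc([N+](=O)[O-])cc1` on the left, the sulfenamide `C=CCN(Sc1ccc([N+](=O)[O-])cc1)C(C)=O` on the right.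

On the product side one bond is new: C3-N8 forms, joining the terminal alkene carbon to nitrogen. One bond is gone: C2-S9 breaks, parting sulfur from the methylene carbon. The carbon-carbon double bond of the allyl unit changes its position: C3-C6 drops to a single bond and C6-C2 rises to a double bond. On the right, C3 is a methylene carbon attached to N8, and C2 is the terminal alkene carbon. The bond between sulfur and nitrogen is drawn single on that side, and S9 bears no stereo mark there.

For both reaction energies the reactant side's energy is taken off the product side's: a difference between the reactant and the product, each at its lowest located minimum; throughout this class one molecule becomes another; energies, geometries and harmonic frequencies alike come from B3LYP-D3(BJ)/def2-SVP, gas phase. This step has an electronic reaction energy of -31.5 kcal/mol; with zero-point energy it stands at -30.4 kcal/mol: a correction of +1.1 kcal/mol. The correction is a change in zero-point energy, the energy that every vibration keeps even at absolute zero: as many molecules leave as entered, and what changes is how stiff the vibrations are. Taking every class together, over 17,607 computed steps in which one molecule becomes another, none larger than 26 non-hydrogen atoms, 0.0 kcal/mol is the median correction, and from -0.9 kcal/mol to +1.9 kcal/mol lie four in five; a step of an unknown class can go by the rule by the count of molecules: its electronic reaction energy alone, with a margin of 1.9 kcal/mol. In this one class 70 steps are counted: median correction +1.1 kcal/mol, four fifths of them between +0.6 kcal/mol and +1.3 kcal/mol; this step lies inside that range. The class's own rule puts the reaction energy with zero-point energy of a further step of the class at its electronic reaction energy plus 1.1 kcal/mol, margin 0.5 kcal/mol, that range's farthest reach from its median, which covers at least four in five of the counted steps; the margins told here describe the correction's spread, not the reaction energy's accuracy. This step by the count of molecules: -31.5 kcal/mol unchanged, against -30.4 kcal/mol from the calculation, a gap of 1.1 kcal/mol, inside the count's margin of 1.9 kcal/mol. With the class's median, -31.5 kcal/mol plus 1.1 kcal/mol, the estimate for this step, -30.4 kcal/mol, meets the computed value to the tenth; the nearer estimate is the class's. The def2-SVP basis is too small for the bonds of oxidised sulfur. This step's electronic reaction energy is better taken from ωB97M-V/def2-TZVP, which on the same geometries gives -24.9 kcal/mol.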